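Which bonds change in `COC(=O)[C:8]1=[C:6](C(=O)C(F)(F)F)[N:7](C)[C:5](=[O:3])[C:9]1=[O:10]>>COC(=O)[C:8](/[C:6](C(=O)C(F)(F)F)=[N:7]/C)=[C:9]=[O:10].[C-:5]#[O+:3]`, and what stands on each side of the step? N7-C5 and C5-C9 are the two bonds that have to break. No two atoms that stand apart in the reactant are joined in the products; what is new lies in the order of bonds already present. As drawn, from left to right, this step is a loss of carbon monoxide from a pyrrole-2,3-dione to an imidoylketene.

The reactant, `COC(=O)[C:8]1=[C:6](C(=O)C(F)(F)F)[N:7](C)[C:5](=[O:3])[C:9]1=[O:10]`, is one molecule built on a five-membered ring of one nitrogen and four carbons. Two neighbouring ring carbons are carbonyl carbons: C5, which carries O3, and C9, which carries O10. C5 stands between N7 and C9, and both of its ring bonds are the ones that break. N7 carries a methyl group, C6 a trifluoroacetyl group and C8 a methyl ester group, while C6 and C8 share the ring's carbon-carbon double bond.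

On the product side, C5 and O3 form a separate molecule, carbon monoxide, `[C-:5]#[O+:3]`. It is drawn with a triple bond between C5 and O3, a formal negative charge on C5 and a formal positive charge on O3. The four ring atoms that remain form the open chain of `C/[N:7]=[C:6](\C(=O)C(F)(F)F)[C:8](=[C:9]=[O:10])C(=O)OC`. N7-C6 rises to a double bond, giving an imine with N7 as its nitrogen. C8-C6 drops to a single bond. C9-C8 rises to a double bond, and C9 is the central carbon of a ketene group that ends in O10.

Energies, geometries and harmonic frequencies alike come from B3LYP-D3(BJ)/def2-SVP, gas phase; throughout this class one molecule becomes two; both reaction energies are differences between the separate, relaxed molecules of the two sides, product side less reactant side; each species counts as an ideal gas at 1 atm, 298.15 K. This step's reaction energy: 35.6 kcal/mol in electronic energy, 19.4 kcal/mol in free energy; the correction is -16.2 kcal/mol. One molecule ends as two, so vibration has turned into free motion: the entropy term alone comes to -13.2 kcal/mol; the rest of the correction, -3.0 kcal/mol, is zero-point energy and thermal enthalpy. Class aside, over 8,144 computed steps in which one molecule becomes two, none larger than 24 non-hydrogen atoms, the correction has a median of -15.1 kcal/mol, and four in five lie between -17.1 kcal/mol and -13.3 kcal/mol; without a class to go by, the estimate is the electronic reaction energy less 15.1 kcal/mol, give or take 2.0 kcal/mol. The margin is too narrow for some kinds of splitting, though, which take off about 18 kcal/mol. In this class by itself 226 steps are counted: a median correction of -16.5 kcal/mol, with four in five from -17.0 kcal/mol to -15.8 kcal/mol; this step lies inside that range. To estimate the reaction energy in free energy of a further step of this class, take 16.5 kcal/mol off its electronic reaction energy and allow 0.7 kcal/mol, as far as that range reaches from the median; both margins are on the correction between the two kinds of energy, neither on the level's own error. For this step the coarser estimate is 20.5 kcal/mol, the computed value 19.4 kcal/mol: 1.1 kcal/mol away, inside the coarser rule's margin of 2.0 kcal/mol. The class's rule, worked likewise: 35.6 kcal/mol less 16.5 kcal/mol gives 19.1 kcal/mol, 0.3 kcal/mol from the computed 19.4 kcal/mol, inside the class's margin of 0.7 kcal/mol; of the two the class's rule lands nearer. With the geometries unchanged, a better level, ωB97M-V/def2-TZVP, gives this step an electronic reaction energy of +24.9 kcal/mol.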